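`CO[C:3](=[CH2:4])[O:9][CH2:2]/[CH:6]=[CH:5]/C1OCCO1>>CO[C:3]([CH2:4][C@@H:5](C1OCCO1)[CH:6]=[CH2:2])=[O:9]`

`CCC/[CH:5]=[CH:6]/[CH2:2][O:9][C:3](OC)=[CH2:4]>>CCC[C@H:5]([CH2:4][C:3](OC)=[O:9])[CH:6]=[CH2:2]`

Read from left to right, both reactions drawn here are of one class: each is a Claisen-type [3,3]-sigmatropic rearrangement of an allyl vinyl or allyl aryl ether, sulfide or amine.

The single change between the two structures is the group on C5. The 1,3-dioxolan-2-yl member carries a five-membered cyclic acetal there, joined through the ring carbon that stands between the two ring oxygens; the propyl member carries an unbranched chain of three carbons. The rest of the reactant is common to both. O9 links the allylic methylene C2 to C3, and C3 also bears a methoxy group and a double bond to the terminal methylene C4. C2 is bonded to C6, and C6 is double-bonded to C5. In each reaction the new bond C4-C5 forms and O9-C2 breaks, in the same step. C3-O9 and C2-C6 each rise to a double bond, while C4-C3 and C6-C5 each drop to a single bond. The changed group therefore sits on an atom that gains a bond: C5 is one end of the new C4-C5 bond. Each product is a methyl ester with C3 as its carbonyl carbon and O9 as its carbonyl oxygen. C4 is a methylene between C3 and C5, and the stereocentre C5 bears the changed group and a terminal vinyl group made up of C6 and C2.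

Electronic energy and the level B3LYP-D3(BJ)/def2-SVP apply to every barrier here; for either member a barrier is the height above the reactant at its lowest located minimum; both media use one set of geometries, optimised in the gas phase; at 1.0 kcal/mol or less a gap counts as too close to call. Each member's transition state is a boat; the chair paths are not compared here.

The 1,3-dioxolan-2-yl member's barrier stands at 19.8 kcal/mol and the propyl member's at 21.5 kcal/mol in the gas phase; the 1,3-dioxolan-2-yl member's is the lower by 1.7 kcal/mol.

In a conductor-like polarizable continuum model of acetonitrile the barrier is 20.0 kcal/mol for the 1,3-dioxolan-2-yl member and 20.5 kcal/mol for the propyl member, a gap of 0.5 kcal/mol: too close to call.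

From the gas phase to the conductor-like model of acetonitrile the 1,3-dioxolan-2-yl member's barrier moves by +0.2 kcal/mol and the propyl member's by -1.0 kcal/mol: the gap (the propyl member's barrier less the 1,3-dioxolan-2-yl member's) goes from +1.7 kcal/mol to +0.5 kcal/mol and so moves by 1.2 kcal/mol.

Taking the counted pairs of the class together, 1,479 pairs of 1,517 reactions, the median size of a barrier's move is 1.3 kcal/mol, that of a gap's move 0.4 kcal/mol; 1.0 kcal/mol or less is the move of eight gaps in ten; where the gap is called in the gas phase, in 855 pairs, the order holds in the conductor-like model of acetonitrile in 730, turns in 1 and is too close to call in 124; the count takes in this pair too.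

If a further pair of this class is in question, the gap in the conductor-like model of acetonitrile is estimated as the gap in the gas phase, plus or minus 1.0 kcal/mol in eight cases of ten; against a gap's 0.4 kcal/mol, a barrier's own median move is 1.3 kcal/mol: twice as much or more; these numbers are on the change of medium alone, not on how true the continuum model is.

This pair's gap moves by 1.2 kcal/mol, beyond the allowance of 1.0 kcal/mol; the pair's order, called in the gas phase, comes too close to call in the conductor-like model of acetonitrile.

How often such an estimate holds was counted on some computed cases of the class; for further cases it may hold less often.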